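The bonds to be made and broken can be read from `C[C:2]1=[CH:9][C@H:6](F)[O:4]1>>C[C:2](/[CH:9]=[CH:6]/F)=[O:4]`: O4-C6 breaks, O4-C2 rises to a double bond, C9-C6 rises to a double bond, and C2-C9 drops to a single bond. The step drawn here, read from left to right, is a four-electron ring opening of a 2H-oxete. The reactant, `C[C:2]1=[CH:9][C@H:6](F)[O:4]1`, is a neutral four-membered ring built from the three carbon atoms C2, C9 and C6 and the oxygen atom O4. The ring holds one double bond, the one between C2 and C9, and O4 is singly bonded to both C2 and C6. C2 carries a methyl group as its one substituent outside the ring. C9 carries one hydrogen atom. C6 carries one hydrogen atom and one fluorine atom, and it is the stereocentre of the reactant, drawn with a defined configuration. The bond that breaks therefore joins the ring oxygen to the fluorine-bearing carbon, whereas the other oxygen-carbon bond of the ring lies at the methyl-bearing carbon. The methyl group, the fluorine atom and the two hydrogen atoms remain on the same carbon atoms throughout, and their bonds stand outside the list of changes. Reactant and product are isomers, with the same atoms on both sides of the arrow. The product, `C[C:2](/[CH:9]=[CH:6]/F)=[O:4]`, is an open chain: C2 now bears a carbonyl oxygen, and C6 is an alkene carbon bearing fluorine and hydrogen, with fluorine and the carbonyl carbon C2 drawn trans across the new double bond. Both barriers are electronic energies in the gas phase, counted from the reactant at its lowest located minimum, on geometries from B3LYP-D3(BJ)/def2-SVP. This step's barrier reads 19.7 kcal/mol at B3LYP-D3(BJ)/def2-SVP and 18.3 kcal/mol at B3LYP-D3(BJ)/def2-TZVP, a move by -1.4 kcal/mol. Its class, 206 steps computed alike, has a median of -1.8 kcal/mol for that change, with eight of ten from -2.4 kcal/mol to -1.3 kcal/mol: this step lies inside that span. What to allow for on a next step of this class computed alike: 0.6 kcal/mol around the barrier at B3LYP-D3(BJ)/def2-SVP with the class's median added, as in eight of ten or more of these steps. Held against this step: the sum, 17.9 kcal/mol, lies 0.4 kcal/mol from the barrier at B3LYP-D3(BJ)/def2-TZVP, 18.3 kcal/mol: inside the allowance.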